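How do this ketene and this alkyne join into a ring, and how high is the climb?

Start with what is drawn: `COC[C:1](COC)=[C:2]=O.C[C:8]#[CH:6]>>COC[C:1]1(COC)[C:2](=O)[CH:6]=[C:8]1C`. C1 carries two methoxymethyl groups and a double bond to C2, and C2 carries the oxygen. In the other partner C8 carries a methyl group and C6 carries a hydrogen, with a triple bond between them. As drawn, from left to right, this step is a [2+2] cycloaddition of a ketene with an alkyne to a cyclobutenone. The two bonds that form are C1-C8 and C2-C6, and C1-C2 drops to a single bond while C6-C8 drops to a double bond. The drawn product holds a four-membered ring.

From the structures the forecaster reasoned that C2 should accept electrons and that the alkyne would give up its pi pair from C6. The forecaster thought the methyl group on C8 should push electron density toward C6. It judged that the methoxymethyl groups on C1 would hold back the approach of C8. The forecaster concluded that C2-C6 should form ahead of C1-C8. It pictured a path that would run in two stages through a single transition state. The forecaster assumed that this transition state would be central. It reasoned that alkynes should be weaker partners for ketenes than alkenes, and it expected these substituents to add only slight activation.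

Let us follow the path from the reactant end. What follows is electronic energy at B3LYP-D3(BJ)/def2-SVP in the gas phase wherever nothing else is named, with each barrier counted from the complex of the two partners. Bond orders are Wiberg bond orders in the IAO basis. Begin with the contact between C2 and C6: at 3% of the stretch of the path in which the bonds change the electronic energy at B3LYP-D3(BJ)/def2-SVP in the gas phase is 13.2 kcal/mol above the complex of the two partners, with C1-C8 at 2.99 Å (bond order 0.01), C2-C6 at 2.29 Å (0.12).

Where does the transition state lie? The transition state comes at 38% of the stretch of the path in which the bonds change. The blind forecast that the transition state would be central holds: the two forming bonds have made 49% of their change in bond order at the transition state, on average: by that measure (under 40% early, over 60% late) it is central; where it lies on the way, in per cent of the stretch, is another measure.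

Do C2-C6 and C1-C8 change together or one after the other? The blind forecast that C2-C6 would change before C1-C8 along the path holds: along the path C2-C6 changes before C1-C8. Each bond has its own place in the stretch: C2-C6 is half changed at 24% of the stretch of the path in which the bonds change, and C1-C8 is half changed at 55% of that stretch.

What shape does that give the path as a whole? The blind forecast that the path would run in two stages does not hold: the path runs in one stage.

How high is the saddle point? The climb comes out as a 31.2 kcal/mol barrier in electronic energy above the complex of the two partners at ωB97M-V/def2-TZVP//B3LYP-D3(BJ)/def2-SVP in the gas phase. Beside it stands a 24.9 kcal/mol barrier in electronic energy above the complex of the two partners at B3LYP-D3(BJ)/def2-SVP in the gas phase. The blind forecast of 27.0 kcal/mol for the barrier in electronic energy above the complex of the two partners at B3LYP-D3(BJ)/def2-SVP in the gas phase came out 2.1 kcal/mol too high.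

Now turn to the contact between C1 and C8: at 49% of the stretch of the path in which the bonds change the electronic energy at B3LYP-D3(BJ)/def2-SVP in the gas phase is 24.0 kcal/mol above the complex of the two partners, with C1-C8 at 2.48 Å (bond order 0.40), C2-C6 at 1.55 Å (0.85). At 49% of that stretch the path is not yet at its end: the energy there lies 64.7 kcal/mol above the minimum at the product end of the path. For the step as a whole the calculation gives a -40.7 kcal/mol reaction energy in electronic energy between the minima at the two ends of the path at B3LYP-D3(BJ)/def2-SVP in the gas phase.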